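`O=c1o[cH:4][cH:5][cH:1][cH:9]1.CC/[CH:3]=[CH:6]\C>>CC[C@@H:3]1[C@H:4]2OC(=O)[C@H:9]([CH:1]=[CH:5]2)[C@@H:6]1C`

`O=c1o[cH:4][cH:5][cH:1][cH:9]1.C/[CH:6]=[CH:3]\CO>>C[C@H:6]1[C@@H:9]2C(=O)O[C@@H:4]([CH:5]=[CH:1]2)[C@H:3]1CO`

The pair shown is made of two reactions of a single class: from left to right as drawn, a Diels-Alder reaction of a 2-pyrone with an alkene each time.

One group separates the two reactions: C3 of the alkene bears an ethyl group in the ethyl member and a hydroxymethyl group in the hydroxymethyl member. The left-hand side of each reaction holds two molecules. One is the pyrone, whose ring carbons C4, C5, C1 and C9 form a chain, with C4 bonded to the ring oxygen and C9 bonded to the carbonyl carbon. The other is the alkene, with its double bond C6-C3 and a methyl group on C6. The right-hand side of each reaction holds one molecule, a bicyclic lactone. Two bonds form, C9-C6 and C4-C3. C6-C3, C9-C1 and C5-C4 each drop to a single bond, and C1-C5 rises to a double bond. As drawn, no pair of atoms loses its bond altogether. The changed group stands on C3 on both sides, directly on an atom whose bonds change. On the left-hand side, C3 is a carbon of the double bond; on the right-hand side, it is a ring carbon bonded to C4 and C6. Two bonds from C3, the hydroxymethyl member has a hydroxyl oxygen where the ethyl member has a terminal methyl carbon.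

Reactants and products keep their gas-phase structures, and the solvent model is applied to these in a single-point calculation; neither the kind of energy nor the level changes: each number is an electronic reaction energy at B3LYP-D3(BJ)/def2-SVP; a reaction energy is, for both members, the difference between the separate, relaxed molecules of the two sides, left-hand side subtracted from right-hand side; lower means further towards the negative; at 1.0 kcal/mol or less apart, two reaction energies are too close to call.

The reaction energies in the gas phase are -24.2 kcal/mol (the ethyl member) and -25.8 kcal/mol (the hydroxymethyl member); the two differ by 1.6 kcal/mol, with the hydroxymethyl member the lower.

For the reaction energy in a conductor-like polarizable continuum model of toluene the calculation returns -24.0 kcal/mol for the ethyl member and -25.9 kcal/mol for the hydroxymethyl member; the two differ by 1.9 kcal/mol, with the hydroxymethyl member the lower.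

Subtracting the ethyl member's reaction energy from the hydroxymethyl member's gives the energy of a formal exchange: the hydroxymethyl member's reaction forwards, the ethyl member's backwards.

The ethyl member's reaction energy shifts by +0.2 kcal/mol between the gas phase and the conductor-like model of toluene; the hydroxymethyl member's shifts by -0.1 kcal/mol; the difference reads -1.6 kcal/mol in the gas phase and -1.9 kcal/mol in the conductor-like model of toluene and so changes by 0.3 kcal/mol.

For this class the count runs over 178 pairs, which draw on 125 reactions: a pair's difference changes by a median of 0.2 kcal/mol, against 0.5 kcal/mol for a reaction energy alone, both as sizes; in eight pairs out of ten the change is 0.4 kcal/mol or less; of 124 pairs with a lower member in the gas phase, that member is still the lower in the conductor-like model of toluene in 120, the other one in none, and the call is too close in 4; that count includes this pair.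

In the case of one more pair from this class, the difference in the gas phase serves as the estimate in the conductor-like model of toluene, to within 0.4 kcal/mol eight times out of ten; the ranking is kept in 120 of 124 ranked pairs; for a single reaction energy the median shift is 0.5 kcal/mol, two times the difference's 0.2 kcal/mol or more; the counts compare one setting with the other and give no verdict on the continuum model.

In this pair the difference changes by 0.3 kcal/mol, within the rule's 0.4 kcal/mol; and the hydroxymethyl member keeps the lower reaction energy from the gas phase to the conductor-like model of toluene.

How often such an estimate holds was counted on some computed cases of the class; for further cases it may hold less often.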